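What can be read off the drawing before any number is asked for? The reactant `O=CN[C@H:8]([CH3:1])[CH2:2][CH3:4]` carries a formamide nitrogen on C8. C8 also bears a methyl group, C1 with its hydrogen H1, and an ethyl group, C2 joined to the terminal carbon C4 with its hydrogen H4. The products are `[CH2:4]=[CH2:2]`, `[CH2:1]=[CH:8]N[CH+][O-]` and `[H][H]`. Three bonds are given up and one is made. C4-H4 breaks, C1-H1 breaks, C2-C8 breaks, and H4-H1 forms. On the drawing C4-C2 rises to a double bond, C8-C1 rises to a double bond, and the formyl carbon-oxygen bond drops to a single bond with separated charges, which is only a resonance form of the same carbonyl group. The six reacting atoms H1, C1, C8, C2, C4 and H4 make up the ring of the transition state. The nitrogen sits next to C8 alone; the ethyl end has only carbon and hydrogen around it.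

What would one expect from that? The forecaster reasoned that the nitrogen lone pair would reward the new double bond at C8-C1 sooner than anything rewards the plain ethyl end. It therefore expected C1-H1 to change before C4-H4. The forecaster thought the two hydrogens would pair up while the carbon-carbon cleavage still hung back, so it expected a single transition state but a path in two recognizable stages. The forecaster judged the products to be costly in energy, so the transition state should resemble them and lie late. It expected the amide to ease the cost somewhat against a bare saturated chain, and it guessed the barrier accordingly.

Each of these has to be checked against the path, and two conventions must be fixed for that. On the energies, barriers are counted from the minimum at the reactant end of the path; unless something else is named they are given in electronic energy, in the gas phase, at B3LYP-D3(BJ)/def2-SVP. On the bonds, by bond order is meant the Wiberg bond order in the IAO basis, by charge the IAO charge.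

Where do the atoms stand at a point near the reactant end, and what has been paid there? The things to look at are the gap between the two hydrogens and the length of the central carbon-carbon bond: the calculation gives that at 23% of the stretch of the path in which the bonds change the electronic energy at B3LYP-D3(BJ)/def2-SVP in the gas phase is 54.2 kcal/mol above the minimum at the reactant end of the path, with H4-H1 at 1.55 Å (bond order 0.03), C4-H4 at 1.11 Å (0.91), C2-C8 at 2.26 Å (0.78), C1-H1 at 1.10 Å (0.91). The guess that the carbon-carbon cleavage would hang back does not hold: C2-C8 is already well stretched here, while the hydrogens have barely begun to pair up.

How high is the top? The calculation gives a barrier of 92.3 kcal/mol in electronic energy above the minimum at the reactant end of the path at B3LYP-D3(BJ)/def2-SVP in the gas phase, and on the same geometry a barrier of 101.3 kcal/mol in electronic energy above the minimum at the reactant end of the path at ωB97M-V/def2-TZVP//B3LYP-D3(BJ)/def2-SVP in the gas phase. On the height, the blind forecast of 85.0 kcal/mol for the barrier in electronic energy above the minimum at the reactant end of the path at B3LYP-D3(BJ)/def2-SVP in the gas phase came out 7.3 kcal/mol too low.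

Where on the path does that top sit? According to the calculation, the transition state lies at 61% of the stretch of the path in which the bonds change. On the position, the blind forecast that the transition state would be late holds: judged by how far the bond changes have come, the transition state is late.

Beyond the top, the question is what remains of the two carbon-hydrogen bonds and what the pair of hydrogens has become: the calculation gives that at 76% of the stretch of the path in which the bonds change the electronic energy at B3LYP-D3(BJ)/def2-SVP in the gas phase is 88.1 kcal/mol above the minimum at the reactant end of the path, with H4-H1 at 0.79 Å (bond order 0.79), C4-H4 at 1.76 Å (0.13), C2-C8 at 2.50 Å (0.13), C1-H1 at 1.72 Å (0.14).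

Do the methyl and the ethyl hydrogen depart in any sequence? On the sequence, the blind forecast that C1-H1 would change before C4-H4 along the path does not hold: along the path C4-H4 and C1-H1 change together. At the top itself, at the transition state, C4-H4 and C1-H1 are about equally far along.

And does the path divide into parts? On its shape, the blind forecast that the path would run in two stages does not hold: the path has a single stage.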